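Which bonds have to be made and broken in this step, `C[C:3]#[N+:1][CH2-:6].COC(=O)C[C:9]#[C:8]C>>COC(=O)C[C:9]1=[C:8](C)[C:3](C)=[N:1][CH2:6]1`?

The step drawn here, read from left to right, is a 1,3-dipolar cycloaddition of a nitrile ylide to an alkyne.

Two bonds form, C3-C8 and C6-C9, and none breaks as drawn. In the nitrile ylide, N1 stands between C6 and C3: C6 is a methylene end with the formal negative charge, N1 has the formal positive charge, and C3 carries a methyl group and a triple bond to N1. In the alkyne, C8 carries a methyl group, and C9 carries a methylene group that bears the methyl ester group. The C8-C9 triple bond of the alkyne is a double bond in the product, and the triple bond at N1 is a double bond there too, between C3 and N1. The product is a five-membered ring running N1, C6, C9, C8, C3, and it carries no formal charge.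

Every barrier is taken from the separated molecules; the geometries are those optimised in the gas phase, and a solvent model enters by single-point energies on them; the barriers told here are electronic energies, all at B3LYP-D3(BJ)/def2-SVP. This step's barrier is 7.9 kcal/mol in the gas phase and 9.0 kcal/mol in a conductor-like polarizable continuum model of toluene; that makes a shift of +1.1 kcal/mol. Across the 305 steps counted in this class, the median shift of the barrier is +1.0 kcal/mol; eight of ten lie between +0.6 kcal/mol and +1.4 kcal/mol; this step belongs to those counted and lies within that span. Should a further step of the class come up, the estimate of the barrier in the conductor-like model of toluene is the value in the gas phase plus 1.0 kcal/mol, the margin being 0.4 kcal/mol, the farthest that the span runs from its median; no error of a continuum model is in that margin, only the spread of the shift. With this step's own numbers the rule reads 7.9 kcal/mol plus 1.0 kcal/mol, or 8.9 kcal/mol, while the conductor-like model of toluene gives 9.0 kcal/mol, so that 0.1 kcal/mol lies between the two, inside the margin; the barrier in the gas phase, left as it is, lies 1.1 kcal/mol from the value computed in the conductor-like model of toluene.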